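`C[NH:10][C:3]#[N:8].C[CH2:5][CH2:4][OH:6]`

Let us start with the bonds. Two bonds form: C5-H10 is a new bond, and H6-N8 is a new bond. Three bonds break: N10-H10 is lost, O6-H6 is lost, and C4-C5 is lost. We have `C[NH:10][C:3]#[N:8]` on the left of the board and `C[CH2:5][CH2:4][OH:6]` beside it. The hydroxyl hydrogen H6 goes over to the nitrile nitrogen N8. The amine hydrogen H10 goes over to the methylene carbon C5. Once C5 is cut off from C4, what remains of the alcohol end is `[O:6]=[CH2:4]`, in which C4-O6 rises to a double bond. The ethyl part with H10 on it is `C[CH3:5]`. In the nitrogen partner N10-C3 rises to a double bond while C3-N8 drops from a triple to a double bond, and we end with `C[N:10]=[C:3]=[NH:8]`. If we trace the reacting atoms round, H6, N8, C3, N10, H10, C5, C4 and O6, we see that at the saddle point they form a ring of eight atoms.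

Now we need an energy, and a convention for it: what follows is electronic energy at B3LYP-D3(BJ)/def2-SVP in the gas phase wherever nothing else is named, with each barrier counted from the separated molecules. How high is the saddle point above the two molecules, and where do the three products lie? At the level that gave the structures, we get a 67.4 kcal/mol barrier in electronic energy above the separated molecules at B3LYP-D3(BJ)/def2-SVP in the gas phase. For the products the same calculation gives a reaction energy of 17.4 kcal/mol in electronic energy between the separate, relaxed molecules of the two sides at B3LYP-D3(BJ)/def2-SVP in the gas phase.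

What do the other levels say of this same saddle point? We take them by name, beginning with the one written closest to the geometry's own. There we find a 73.8 kcal/mol barrier in electronic energy above the separated molecules at B3LYP/def2-SVP//B3LYP-D3(BJ)/def2-SVP in the gas phase, and going from B3LYP-D3(BJ)/def2-SVP to B3LYP/def2-SVP//B3LYP-D3(BJ)/def2-SVP, in electronic energy in the gas phase, raises the barrier, counted from the separated molecules, by 6.4 kcal/mol. The products come with a reaction energy of 14.2 kcal/mol in electronic energy between the separate, relaxed molecules of the two sides at B3LYP/def2-SVP//B3LYP-D3(BJ)/def2-SVP in the gas phase.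

Next on the board is a 77.1 kcal/mol barrier in electronic energy above the separated molecules at M06-2X/def2-TZVP//B3LYP-D3(BJ)/def2-SVP in the gas phase. Here going from B3LYP-D3(BJ)/def2-SVP to M06-2X/def2-TZVP//B3LYP-D3(BJ)/def2-SVP, in electronic energy in the gas phase, raises the barrier, counted from the separated molecules, by 9.7 kcal/mol. For the products we write a reaction energy of 22.0 kcal/mol in electronic energy between the separate, relaxed molecules of the two sides at M06-2X/def2-TZVP//B3LYP-D3(BJ)/def2-SVP in the gas phase.

The remaining level yields a 78.2 kcal/mol barrier in electronic energy above the separated molecules at ωB97M-V/def2-TZVP//B3LYP-D3(BJ)/def2-SVP in the gas phase. Its products carry a reaction energy of 20.5 kcal/mol in electronic energy between the separate, relaxed molecules of the two sides at ωB97M-V/def2-TZVP//B3LYP-D3(BJ)/def2-SVP in the gas phase. As for the shift, going from B3LYP-D3(BJ)/def2-SVP to ωB97M-V/def2-TZVP//B3LYP-D3(BJ)/def2-SVP, in electronic energy in the gas phase, raises the barrier, counted from the separated molecules, by 10.8 kcal/mol.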